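`c1ccc([C:2]#[N+:5][CH2-:3])cc1.c1cc([C:1]#[CH:4])ccn1>>c1ccc([C:2]2=[N:5][CH2:3][CH:4]=[C:1]2c2ccncc2)cc1`

`c1ccc([C:2]#[N+:5][CH2-:3])cc1.Fc1c(F)c(F)c([C:1]#[CH:4])c(F)c1F>>Fc1c(F)c(F)c([C:1]2=[CH:4][CH2:3][N:5]=[C:2]2c2ccccc2)c(F)c1F`

Read from left to right, both reactions drawn here are of one class: each is a 1,3-dipolar cycloaddition of a nitrile ylide to an alkyne.

The nitrile ylide is one and the same molecule in the 4-pyridyl member and the pentafluorophenyl member: a chain of the three atoms C2, N5 and C3. C2 carries a phenyl ring and is triply bonded to N5, which bears a formal positive charge. C3 is a methylene end with a formal negative charge, singly bonded to N5. The partner in each member is a terminal alkyne, with C1 triply bonded to C4 and a hydrogen on C4. In both members two bonds form: C2-C1 joins the phenyl-bearing end of the ylide to the substituted alkyne carbon, and C3-C4 joins the methylene end to the alkyne carbon that carries the hydrogen. No bond breaks as drawn. The C1-C4 triple bond of the alkyne is drawn as a double bond in the product, and the carbon-nitrogen triple bond of the ylide is drawn as a double bond as well. The one group that is changed sits on C1, an atom that gains a bond. In the 4-pyridyl member it is a pyridine ring, joined through the carbon opposite its ring nitrogen; in the pentafluorophenyl member it is a benzene ring with fluorine on each of the other five carbons. Each product is a neutral five-membered ring holding one nitrogen atom. Its ring runs C1, C2, N5, C3, C4, with the phenyl ring on C2, the changed group on C1 and a methylene unit at C3.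

For either member a barrier is the height above the separated molecules; the barriers are given in electronic energy, in the gas phase; no structure is optimised anew for either level: the geometries are those of B3LYP-D3(BJ)/def2-SVP; which barrier is the lower is said only for gaps over 1.0 kcal/mol.

At M06-2X/def2-TZVP the calculation gives 5.9 kcal/mol for the 4-pyridyl member and 3.2 kcal/mol for the pentafluorophenyl member; the gap is 2.7 kcal/mol, and the lower barrier is the pentafluorophenyl member's.

At ωB97M-V/def2-TZVP the barrier is 6.4 kcal/mol for the 4-pyridyl member and 4.1 kcal/mol for the pentafluorophenyl member: the pentafluorophenyl member has the lower barrier, by 2.3 kcal/mol.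

Set against M06-2X/def2-TZVP, ωB97M-V/def2-TZVP moves the 4-pyridyl member's barrier by +0.5 kcal/mol and the pentafluorophenyl member's by +0.9 kcal/mol: the gap (the pentafluorophenyl member's barrier less the 4-pyridyl member's) goes from -2.7 kcal/mol to -2.3 kcal/mol and so moves by 0.4 kcal/mol.

For the 173 pairs counted in this class, which 185 reactions make up, 0.4 kcal/mol is the median size of a barrier's move and 0.2 kcal/mol that of a gap's; eight of ten gaps move by 0.3 kcal/mol or less; among the 101 pairs with a called gap at M06-2X/def2-TZVP the order is the same at ωB97M-V/def2-TZVP for 97, the other way round for none and too close to call for 4; the count takes in this pair too.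

Where a further pair of the class comes in, the gap at M06-2X/def2-TZVP stands for the gap at ωB97M-V/def2-TZVP, give or take 0.3 kcal/mol in eight cases of ten; a barrier by itself moves by 0.4 kcal/mol in the median, at least twice as far as a gap (0.2 kcal/mol); these numbers leave aside how near either level comes to the truth.

With 0.4 kcal/mol, the move of this pair's gap lies beyond the allowance of 0.3 kcal/mol; the pentafluorophenyl member has the lower barrier at M06-2X/def2-TZVP and at ωB97M-V/def2-TZVP alike: the order holds.

How often such an estimate holds was counted on some computed cases of the class; for further cases it may hold less often.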